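`CS[C:4](=[S:7])[O:9][C@@H:2](C(C)(C)C)[CH2:1][N+](=O)[O-]`

In the reactant, C2 bears a tert-butyl group and the oxygen O9; C1, its neighbour, bears a nitro group and the hydrogen H1. O9 links C2 to C4, and C4 also holds the thione sulfur S7 and a methylthio group. C2 is the one stereocentre as drawn. The step is written `CS[C:4](=[S:7])[O:9][C@@H:2](C(C)(C)C)[CH2:1][N+](=O)[O-]>>CS[C:4]([SH:7])=[O:9].CC(C)(C)/[CH:2]=[CH:1]\[N+](=O)[O-]`. The step drawn here, read from left to right, is a Chugaev elimination.

Comparing the two sides gives the bond changes. H1 leaves C1 and ends on S7, so H1-S7 forms and H1-C1 breaks. C2-O9 breaks as well, so the reactant separates into two molecules. C1-C2 rises to a double bond. O9-C4 rises to a double bond, and C4-S7 drops to a single bond. O9 thus goes from a bridging oxygen to a carbonyl oxygen, and S7 from a thione sulfur to a sulfur that carries H1. The nitro group keeps its formal charges on both sides, and the tert-butyl and methylthio groups stay attached as they are. In the drawn alkene `CC(C)(C)/[CH:2]=[CH:1]\[N+](=O)[O-]`, the tert-butyl and nitro groups stand cis across the double bond; the other product is `CS[C:4](=[O:9])[SH:7]`. At the transition state the reacting atoms H1, C1, C2, O9, C4 and S7 form a ring of six atoms. The bonds to watch are H1-S7, H1-C1 and C2-O9.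

Energies now enter the account: the level is B3LYP-D3(BJ)/def2-SVP in the gas phase and the energies are given in electronic energy, unless something else is named; a barrier is counted from the minimum at the reactant end of the path. By bond order is meant the Wiberg bond order in the IAO basis. Take H1 between C1 and S7, and O9 on C2: at 26% of the stretch of the path in which the bonds change the electronic energy at B3LYP-D3(BJ)/def2-SVP in the gas phase is 27.4 kcal/mol above the minimum at the reactant end of the path, with H1-S7 at 2.04 Å (bond order 0.11), H1-C1 at 1.11 Å (0.80), C2-O9 at 1.73 Å (0.71).

Where does the transition state lie? The transition state lies at 60% of the stretch of the path in which the bonds change, and judged by how far the bond changes have come, the transition state is central. How high is it? The climb to this saddle point amounts to a barrier of 40.4 kcal/mol in electronic energy above the minimum at the reactant end of the path at B3LYP-D3(BJ)/def2-SVP in the gas phase. Alongside it stands a barrier of 47.5 kcal/mol in electronic energy above the minimum at the reactant end of the path at ωB97M-V/def2-TZVP//B3LYP-D3(BJ)/def2-SVP in the gas phase. Does the path run in one stage or in several? The path runs in one stage. Do the bonds change together or one after the other? C2-O9 reaches half of its change at 50% of the stretch of the path in which the bonds change, H1-C1 reaches half of its change at 60% of that stretch, and H1-S7 reaches half of its change at 61% of that stretch. Which of the two bonds to H1 has come further at the transition state? H1-C1 and H1-S7 are about equally far along at the transition state.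

Attention then returns to H1, C1 and O9: at 98% of the stretch of the path in which the bonds change the electronic energy at B3LYP-D3(BJ)/def2-SVP in the gas phase is 28.1 kcal/mol above the minimum at the reactant end of the path, with H1-S7 at 1.35 Å (bond order 0.92), H1-C1 at 2.04 Å (0.04), C2-O9 at 2.33 Å (0.06).

The point at 98% of that stretch is not the path's end: its energy stands 13.8 kcal/mol above the minimum at the product end of the path. The step has a reaction energy in electronic energy between the minima at the two ends of the path at B3LYP-D3(BJ)/def2-SVP in the gas phase that comes to 14.3 kcal/mol.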